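I begin with what the forecaster could see. It could see the structures, the bonds that change, the level and the medium. It could see no number of the calculation. I write the step down: `c1cccc(c1)-n1nc(cn1)/[CH:6]=[N:5]/c1ccc(cc1)F.[CH:11](/C)=[CH:7]\[N:1]1[C@H]([C:8]([OH:10])=O)CCC1>>[C@@H:11](/[CH:7]=[N+:1]1/CCC[C@H]1[C:8](=O)[O-:10])(C)[C@@H:6]([NH:5]c1ccc(F)cc1)c1cnn(-c2ccccc2)n1`.

What happens here is an addition of a proline enamine to an imine.

I read the drawing. The substrate has N5 double-bonded to C6. The propanal proline enamine has a double bond between C7 and C11, with N1 on C7. H10 is bonded to O10 in the acid group. Two bonds form: C6-C11 and N5-H10. H10-O10 breaks. C7-C11 becomes a single bond. N1-C7 turns into a double bond. N5-C6 drops to a single bond. The product is drawn with a positive charge on N1 and a negative charge on O10.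

Now the forecaster's reasoning. The forecaster reasoned that without protonation the attack of C11 on C6 would build an unfavourable anion on N5. It reasoned that proton transfer should run alongside bond formation. The forecaster pictured one cyclic arrangement with the carboxylic acid as an internal general acid. The forecaster argued that the charge-separated product would have nothing to stabilise it. It concluded that the step should be rather late and the forming C6-C11 fairly short.

The proton came next for the forecaster. The forecaster judged the imine nitrogen only weakly basic and the carboxylate not yet stabilised. It inferred that H10 should sit about centrally between O10 and N5, with H10-O10 clearly stretched.

The energy came last. The forecaster thought that the electronic barrier from the separated partners should be small. It expected a free-energy cost for joining two molecules into one ordered cyclic structure. It concluded that the small electronic term and that cost together should give the barrier.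

Now I turn to the calculation.

OrbMol v2 (a neural network potential) supplied coordinates and energies.

The zero is the isolated molecules, with gas-phase free energy (low modes treated after Grimme, 1 atm and 298 K), if nothing else is said.

I commit to the height of the step. The calculation puts the climb at a barrier of 20.7 kcal/mol. The blind forecast of 18.0 kcal/mol for the barrier lay 2.7 kcal/mol too low. Across the whole step I read a 6.3 kcal/mol reaction energy, between the separated, relaxed molecules of the two sides. A single initial conformer stands behind the barrier.

I take the new carbon-carbon bond next. The product has C6-C11 at 1.58 Å in the path's last minimum. At the transition state I read C6-C11 measuring 2.27 Å in the transition state. The guess of 2.08 Å for C6-C11 lay 0.19 Å too short.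

Now the bonds around it. The bond orders are Wiberg's, from GFN2-xTB. The saddle point shows a C6-C11 bond order of 0.29 at the saddle point. On the enamine side I find a C7-C11 bond order of 1.43 and an N1-C7 bond order of 1.39. On the imine side there is an N5-C6 bond order of 1.38. In the acid group I note an O10-C8 bond order of 1.43.

That leaves H10. On N5 the product has an N5-H10 length of 1.02 Å at the product end. The optimised saddle point shows N5-H10 of length 1.05 Å at the transition state and an N5-H10 bond order of 0.80. On O10 the reactant has an H10-O10 distance of 0.99 Å at the path's reactant end. The saddle point pairs an H10-O10 bond order of 0.09 at the saddle point with an H10-O10 separation of 1.66 Å in the transition structure. The guess of 1.25 Å for H10-O10 turned out 0.41 Å too short. The potential aims to copy ωB97M-V in def2-TZVPD. The energy of the saddle point was lowered by three tenths of a kcal/mol, to agree with DFT on related steps.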